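Groups on the reacting atoms come first, read straight off the step as drawn: `[CH3:9][OH:3].CC(C)CC/[CH:6]=[N:5]/C>>[CH2:9]=[O:3].CC(C)CC[CH2:6][NH:5]C`. The step drawn here, read from left to right, is an uncatalysed transfer of two hydrogens from an alcohol to an imine.

The first molecule on the left is methanol. C9 is its methyl carbon and bears three hydrogens, H9 among them, and beyond those only O3. O3 bears C9 and H3 and no further group. The second molecule is an open-chain imine with a double bond between C6 and N5. C6 carries one hydrogen and a branched chain of five carbons: two methylene groups lead away from C6 to a carbon bearing two methyl groups. N5 carries one methyl group and no hydrogen. Neither molecule has a ring, and no atom on either side of the arrow has a formal charge.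

Two bonds to hydrogen break and two form. H9-C9 breaks and H9-C6 forms, so H9 passes from carbon to carbon. O3-H3 breaks and H3-N5 forms, so H3 passes from oxygen to nitrogen. Between the heavy atoms, C9-O3 rises to a double bond and C6-N5 drops to a single bond. No bond between a heavy atom of one molecule and a heavy atom of the other stands on either side of the arrow: the two hydrogens are all that changes hands.

New on the right are formaldehyde, with its double bond between C9 and O3, and a secondary amine, in which C6 has become a methylene group carrying the former H9 and N5 bears the former H3 along with its methyl group.

Geometries from B3LYP-D3(BJ)/def2-SVP; on them electronic energies in the gas phase, barriers from the separated molecules. 0.0 kcal/mol: by so much this step's barrier moves from M06-2X/def2-TZVP, 29.5 kcal/mol, to ωB97M-V/def2-TZVP, 29.5 kcal/mol. Its class, 50 steps computed alike, has a median of -0.2 kcal/mol for that change, with eight of ten from -0.7 kcal/mol to +0.2 kcal/mol: this step lies inside that span. Between M06-2X/def2-TZVP and ωB97M-V/def2-TZVP the class's median move is small, -0.2 kcal/mol: on a next step of this class computed alike it is the allowance that counts: 0.5 kcal/mol around the barrier at M06-2X/def2-TZVP with the median added, as in eight of ten or more of these steps. On this step itself 29.5 kcal/mol with the median added gives 29.3 kcal/mol, 0.2 kcal/mol from the 29.5 kcal/mol at ωB97M-V/def2-TZVP: within that allowance; with nothing added the two barriers lie 0.0 kcal/mol apart; this step is itself among the 50 steps counted.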